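The forecaster could see the two drawn molecules, the product, the list of bonds that change, and the level and medium in which the barrier was wanted. It could see no length, no bond order and no energy from the calculation. What the drawings show is quickly told: partner A is `[CH2:5]=[CH:6]/[CH:8]=[CH:4]/F`, which bears C4, C5, C6 and C8, and partner B is `[CH2:2]=[CH:3]C(=O)N(C)C`, which bears C2 and C3. The whole change reads `F/[CH:4]=[CH:8]/[CH:6]=[CH2:5].CN(C)C(=O)[CH:3]=[CH2:2]>>CN(C)C(=O)[C@H:3]1[CH2:5][CH:6]=[CH:8][C@H:4](F)[CH2:2]1`. In partner A the fluorine stands on C4, and C5 is the unsubstituted methylene end of the four-carbon chain. In partner B the dimethylamide group stands on C3, and C2 is the free methylene end. C5-C3 forms and C4-C2 forms, so a six-membered carbocycle closes. In the drawn product C6-C8 rises to a double bond. C5-C6 drops to a single bond. C8-C4 drops to a single bond. C3-C2 drops to a single bond. How do the two new bonds stand at the saddle point? The drawings are silent on that question, and it was left to judgement.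

The forecaster reasoned that the carbonyl group polarizes partner B and leaves C2 as its reactive end. It reasoned that the fluorine feeds electron density into the chain of partner A through a lone pair. From this the forecaster expected C4-C2 to be the shorter of the two forming bonds at the transition state, and it expected C5-C3 to be the longer one. The inequality should stay limited, the forecaster argued, since it judged the amide a weak activator and the fluorine a weak donor. On the barrier, the forecaster thought that the nitrogen lone pair feeds into the carbonyl group and should blunt its pull. The forecaster judged partner A to be only weakly activated as well, so it expected a barrier typical of an unremarkable pair of this kind. As to position along the path, the forecaster guessed a central transition state.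

The optimised saddle point has the reacting atoms in a ring of six, in the exo arrangement with the amide carbonyl group s-cis to the reacting double bond beside it, and the path runs in one stage. Its character as a saddle point rests on a single imaginary frequency of 480i cm-1. Geometry comes next, starting with the bond at the unsubstituted end of partner A. The calculation finds C5-C3 measuring 2.42 Å at the transition state. The forecast of 2.42 Å for C5-C3 is exactly the calculated value and counts as a hit. The bond at the fluorine-bearing carbon is located with C4-C2 measuring 2.08 Å. For this second distance, the forecast of 2.20 Å for C4-C2 is 0.12 Å longer than the calculated value and counts as a hit.

Lengths alone do not say how much bonding has developed, and for that a convention is needed: by bond order is meant the Wiberg bond order in the IAO basis, by charge the IAO charge, at B3LYP-D3(BJ)/def2-SVP. In these terms C5-C3 has covered 29% of the way to its product bond order at the transition state, and C4-C2 has covered 42% of the way to its product bond order. The two can be condensed into one figure: on average the two forming bonds stand at 36% of their change in bond order. Concerning the place of the saddle point on the path, the blind forecast that the transition state would be central does not hold: this is an early transition state.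

The energy remains. As a convention, energies are given in electronic energy at ωB97M-V/def2-TZVP//B3LYP-D3(BJ)/def2-SVP in the gas phase, unless something else is named, and a barrier is counted from the separated molecules. The cost of reaching the saddle point can be divided between the partners at the level of the geometry: the 19.0 kcal/mol of electronic energy to distort partner A, the 9.0 kcal/mol of electronic energy to distort partner B and the electronic interaction energy of -18.8 kcal/mol between them add up to the barrier of 9.2 kcal/mol in electronic energy above the separated molecules at B3LYP-D3(BJ)/def2-SVP in the gas phase. How much the height depends on the functional is a separate matter, and here the barrier in electronic energy above the separated molecules in the gas phase, always with the saddle point and the minima on both sides as optimised at B3LYP-D3(BJ)/def2-SVP, comes to 9.2 kcal/mol at B3LYP-D3(BJ)/def2-SVP, 18.3 kcal/mol at B3LYP/6-31G(d), 14.5 kcal/mol at M06-2X/def2-TZVP, 10.2 kcal/mol at PBE0-D3(BJ)/def2-TZVP and 15.7 kcal/mol at ωB97M-V/def2-TZVP. The product side lies at a reaction energy of -50.7 kcal/mol in electronic energy between the separate, relaxed molecules of the two sides at ωB97M-V/def2-TZVP//B3LYP-D3(BJ)/def2-SVP in the gas phase. The reference value for the comparison is a barrier of 15.7 kcal/mol in electronic energy above the separated molecules at ωB97M-V/def2-TZVP//B3LYP-D3(BJ)/def2-SVP in the gas phase. The blind forecast of 22.0 kcal/mol for the barrier in electronic energy above the separated molecules at ωB97M-V/def2-TZVP//B3LYP-D3(BJ)/def2-SVP in the gas phase lies 6.3 kcal/mol over the calculated value.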